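`CO[c:2]1o[cH:6][cH:4][cH:7]1.C/[N:5]=[CH:3]/C1CC1`

In both reactions the same diene, `CO[c:2]1o[cH:6][cH:4][cH:7]1`, meets an imine with a methyl group on N5, and both pass through an endo transition state in which the reacting atoms form a ring of six atoms. The methoxy group sits on C2, and C6 is the other ring carbon bonded to the furan oxygen. The cyclopropyl member is drawn as `CO[c:2]1o[cH:6][cH:4][cH:7]1.C/[N:5]=[CH:3]/C1CC1>>CO[C@@:2]12O[C@@H:6]([CH:4]=[CH:7]1)[C@@H:3](C1CC1)[N:5]2C`, and the 3-pyridyl member carries the same labels on its reacting atoms. Two bonds form, C6-C3 and C2-N5. C3-N5 drops to a single bond, C6-C4 and C7-C2 drop to single bonds, and C4-C7 rises to a double bond, leaving the furan oxygen as a bridge between C2 and C6.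

Only the group on C3 differs: `C/[N:5]=[CH:3]/C1CC1` carries a cyclopropyl group there, and `C/[N:5]=[CH:3]/c1cccnc1` carries a 3-pyridyl group. C3 is itself an end of the new bond C6-C3, so the changed group stands directly on a reacting atom. What does the exchange do to the barrier? And what happens at each of the two forming bonds, the one at C3 and the one at N5, the atom bonded to C3?

Unless something else is named, barriers are counted from the separated molecules and given in electronic energy, in the gas phase, at ωB97M-V/def2-TZVP//B3LYP-D3(BJ)/def2-SVP. In the calculation, from the cyclopropyl member to the 3-pyridyl member the barrier in electronic energy above the separated molecules at ωB97M-V/def2-TZVP//B3LYP-D3(BJ)/def2-SVP in the gas phase goes down by 2.2 kcal/mol, from 27.9 kcal/mol to 25.7 kcal/mol.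

Next come the two saddle points, side by side. The charges are IAO charges and the bond orders are of Wiberg's kind, in the IAO basis, at B3LYP-D3(BJ)/def2-SVP. Start at the carbon that bears the changed group. How long is C6-C3 there? C6-C3 at the transition state of the cyclopropyl member, 1.90 Å, is shorter than that bond at the transition state of the 3-pyridyl member, 1.94 Å. The other new bond runs from N5, one atom along from C3, to C2 of the diene. How long is it? C2-N5 at the transition state of the cyclopropyl member, 2.18 Å, is longer than that bond at the transition state of the 3-pyridyl member, 2.10 Å. What charge does the substituted carbon carry? The cyclopropyl member has C3 with a charge of 0.01 e at the transition state of the cyclopropyl member, and the 3-pyridyl member has C3 with a charge of -0.01 e at the transition state of the 3-pyridyl member. And the remaining reacting atoms? The two members are about the same in the charge on C6, the charge on C2 and the charge on N5, all at the transition state. Where along the path does each saddle point stand? The transition state is central in both members.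

Where does each member end once `CO[C@]12C=C[C@H](O1)[C@@H](C1CC1)N2C` or `CO[C@]12C=C[C@H](O1)[C@@H](c1cccnc1)N2C` has formed? The reaction energy in electronic energy between the separate, relaxed molecules of the two sides at ωB97M-V/def2-TZVP//B3LYP-D3(BJ)/def2-SVP in the gas phase for the cyclopropyl member, -6.9 kcal/mol, is lower than that for the 3-pyridyl member, -5.8 kcal/mol. For a second reading of the pair, the barrier in electronic energy above the separated molecules at B3LYP-D3(BJ)/def2-SVP in the gas phase for the cyclopropyl member, 25.4 kcal/mol, is higher than that for the 3-pyridyl member, 23.7 kcal/mol.

Does the C2-N5 distance at the transition state go along with the barrier in this pair?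

In this pair the lower barrier in electronic energy above the separated molecules at ωB97M-V/def2-TZVP//B3LYP-D3(BJ)/def2-SVP in the gas phase goes with the shorter C2-N5 distance at the transition state.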